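Two reactions are set side by side here, and they differ in one group. The methyl member is drawn as `[CH2:2]=[NH+:4][CH2-:7].C[CH:9]=[CH2:8]>>C[C@@H:9]1[CH2:7][NH:4][CH2:2][CH2:8]1`, and the acetoxy member as `[CH2:2]=[NH+:4][CH2-:7].CC(=O)O[CH:9]=[CH2:8]>>CC(=O)O[C@H:9]1[CH2:7][NH:4][CH2:2][CH2:8]1`. Both start from the same dipole, `[CH2:2]=[NH+:4][CH2-:7]`. As drawn, C2 is double-bonded to N4, N4 bears a hydrogen and the formal positive charge, and C7 bears the formal negative charge. On the alkene, C8 is a bare methylene end. In the methyl member C9 bears a methyl group; in the acetoxy member C9 bears the oxygen of an ester group. The varied group thus sits directly on an atom that gains a bond. C2-C8 forms and C7-C9 forms, so a ring of five atoms closes around N4. C8-C9 drops to a single bond, and C2-N4 drops to a single bond.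

The question is how high the barrier comes out in each member. The forecaster reasoned that a methyl group would raise the filled orbital of the alkene and make it a poor partner for this dipole. It argued that the acetoxy group would lower the empty orbital and leave partial positive character on C9 for the anionic C7. The forecaster reasoned that the carbonyl oxygen would make a stabilising contact with the hydrogen on N4 and that a methyl group would offer nothing comparable. It concluded that the acetoxy member would have the lower barrier, and it guessed the size of the gap as well.

Unless the sentence names something else, read every energy as electronic energy at ωB97M-V/def2-TZVP on geometries from B3LYP-D3(BJ)/def2-SVP in the gas phase and every barrier as measured from the separated molecules. On the direction of the effect, the blind forecast that the acetoxy member would have the lower barrier holds: the barrier in electronic energy above the separated molecules at ωB97M-V/def2-TZVP//B3LYP-D3(BJ)/def2-SVP in the gas phase for the acetoxy member, 0.2 kcal/mol, is lower than that for the methyl member, 1.7 kcal/mol. The blind forecast of 2.0 kcal/mol for the gap by which the acetoxy member would lie below the other, both barriers taken in electronic energy above the separated molecules at ωB97M-V/def2-TZVP//B3LYP-D3(BJ)/def2-SVP in the gas phase, came out 0.5 kcal/mol too large, which counts as a hit. Between the two members, the barrier in electronic energy above the separated molecules at ωB97M-V/def2-TZVP//B3LYP-D3(BJ)/def2-SVP in the gas phase of the acetoxy member lies 1.5 kcal/mol below that of the methyl member.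

Attention now turns to the transition state of each member. The varied group stands on C9. The next bond to ask about is C7-C9, and with it C2-C8 at the other end of the alkene. The bond orders are of Wiberg's kind, in the IAO basis, at B3LYP-D3(BJ)/def2-SVP. The two members are about the same in the C2-C8 distance, the C7-C9 distance, the share of its change in bond order that C2-C8 has made and the share of its change in bond order that C7-C9 has made, all at the transition state. C2-C8 at the transition state of the acetoxy member, 2.51 Å, and C7-C9, 2.49 Å, are about the same. Within each member, at the transition state of the methyl member, C2-C8 and C7-C9 are about equally far along, and C2-C8 and C7-C9 are about equally far along at the transition state of the acetoxy member. Along the path, the transition state is early in both members.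

For the whole step from the separate partners to the ring, the reaction energy in electronic energy between the separate, relaxed molecules of the two sides at ωB97M-V/def2-TZVP//B3LYP-D3(BJ)/def2-SVP in the gas phase for the methyl member, -72.0 kcal/mol, is higher than that for the acetoxy member, -75.3 kcal/mol. Finally, the barrier in electronic energy above the separated molecules at B3LYP-D3(BJ)/def2-SVP in the gas phase for the methyl member, -0.5 kcal/mol, is higher than that for the acetoxy member, -3.4 kcal/mol.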